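In `C[CH:4]([C-:7]=[NH2+:1])[CH3:5]>>C/[CH:4]=[C:7](\[NH2:1])[CH3:5]`, the bond to be made is C5-C7 and the bond to be broken is C5-C4. What changes in this step is this: a carbon-carbon bond forms, a carbon-carbon bond breaks, a carbon-carbon single bond becomes a double bond and a carbon-nitrogen double bond becomes a single bond; the class of this step holds steps that start from one molecule, taken from a public data set and computed anew, that share one pattern of such changes with it. The sorting looks at the changing bonds and at which of them share an atom, at nothing beyond in the molecule; the members hold up to 9 non-hydrogen atoms.

What is the reactant? It is an acyclic molecule of four carbons and one nitrogen, neutral overall, with two formal charges. C4 is the central carbon of an isopropyl group: it bears one hydrogen, the methyl carbon C5, a second, unlabelled methyl group, and C7.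

What stands at C7? This carbon has two neighbours, C4 and N1, and bears no hydrogen. It carries the formal negative charge. N1 carries the formal positive charge and two hydrogens, and C7-N1 is drawn as a double bond.

Which atoms does the methyl carbon link? C5 is bonded to C4 in the reactant and to C7 in the product. At the saddle point three of the four labelled atoms, C4, C5 and C7, form a ring, and N1 lies outside it.

What is new in the product? C7-N1 drops to a single bond and C7-C4 rises to a double bond, which gives an enamine with no formal charges. C4 now bears one hydrogen and the unlabelled methyl group; C7 bears the amino group N1 and the methyl group C5. As drawn, N1 and the unlabelled methyl group stand on the same side of the double bond.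

In this class one molecule passes through the saddle point; level, geometries and harmonic frequencies: B3LYP-D3(BJ)/def2-SVP; an ideal gas, 298.15 K, 1 atm; barriers count from the minimum at the reactant end of the path. To reach a free energy of activation the electronic barrier is corrected for zero-point energy, for thermal enthalpy and, through minus the temperature times its change, for entropy. In electronic energy the barrier is 41.3 kcal/mol, in free energy 39.0 kcal/mol: this step's correction comes to -2.3 kcal/mol. The entropy term alone comes to -0.2 kcal/mol: a single molecule keeps its translation and nearly all its rotation on the way to the saddle point. Over 114 counted steps of the class: a median correction of -1.3 kcal/mol, -2.2 kcal/mol to -0.5 kcal/mol for four in five; this step's correction lies under that range. For a further step of the class: its electronic barrier less 1.3 kcal/mol, margin 0.9 kcal/mol: enough in at least four of five counted steps. On this step the rule predicts 40.0 kcal/mol, the calculation finds 39.0 kcal/mol, 1.0 kcal/mol away, outside the margin.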